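Bonds to make and break in `C[C:4]([O:9][c:3]1[cH:8][c:1](OC)cc(-c2c(=O)c3ccc(O)cc3oc2)c1)(C)[CH:7]=[CH2:2]>>c12cc(ccc1c(c(co2)C1=C[C:3]([C@H:8]([CH2:2][CH:7]=[C:4](C)C)[C:1](=C1)OC)=[O:9])=O)O`: C2-C8 forms and C4-O9 breaks. As drawn, the step is a Claisen rearrangement of an allyl aryl ether.

Reading the reactant: O9 sits on ring carbon C3 and links it to C4, which carries two methyl groups and C7. C7 is double-bonded to the terminal methylene carbon C2. C8 is the ring carbon next to C3 and carries a hydrogen; its other ring neighbour is C1, which bears the methoxy group. The ring carbon across from C8 carries the fused bicyclic group.

Reading the product: C8 has C2 on it and keeps its hydrogen, C3 is a carbonyl carbon, and C4 is double-bonded to C7 and keeps both methyl groups. Bond by bond, O9-C3 becomes a double bond, C7-C4 becomes double, and C2-C7 falls to a single bond. C3-C8 and C8-C1 each drop to a single bond.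

Open questions for this step: how stretched is C4-O9 at the saddle, and how close are C2 and C8? What has happened to the ring bonds on either side of C8? How high does the barrier lie, and where do the products lie?

Reference values: the ether bond has C4-O9 at 1.45 Å in the path's first minimum, and the new bond has C2-C8 of length 1.56 Å at the end of the path. The saddle point shows a C2-C8 distance of 2.17 Å and C4-O9 at 2.09 Å in the transition state.

How much bonding do those two contacts carry? Note for later: GFN2-xTB provided the Wiberg bond orders. The saddle point has a C2-C8 bond order of 0.33 at the saddle point and a C4-O9 bond order of 0.29. The ring bonds on either side of C8 come in with a C3-C8 bond order of 1.21 and a C8-C1 bond order of 1.22. For the carbonyl bond and the allyl chain, the same structure has an O9-C3 bond order of 1.42, a C7-C4 bond order of 1.39 and a C2-C7 bond order of 1.50.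

Now the energies: gas-phase electronic energy is meant, counted from the reactant-side minimum, save where noted. The source of both geometries and energies is OrbMol v2, a neural network potential.

How high is the saddle point? This step carries a 31.2 kcal/mol barrier. And where do the products lie? This step has a 2.7 kcal/mol reaction energy between the path's two minima. The path began from one starting conformer. The potential was trained to match ωB97M-V with def2-TZVPD. To match DFT on similar steps, the energy of the saddle point was lowered by three tenths of a kcal/mol.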